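Let us start with what is drawn on the board. The reactant `[H]/N=C(/O[CH2:8]C)[C:3]#[N:5]` is an imidate: one central carbon carries an imino nitrogen with its hydrogen, a cyano group made of C3 and N5, and an ether oxygen. That oxygen leads on to the ethyl group, whose methylene carbon is C8, and C8 carries H8 and a methyl group. The product `C[C@H:8]1OC([NH-])=[C+:3][NH:5]1` is a five-membered ring as drawn, with the oxygen, the old imidate carbon, C3, N5 and C8 in it, a formal positive charge on C3 and a formal negative charge on the nitrogen outside the ring. To get there, C8-H8 breaks, N5-H8 forms and C8-N5 forms.

What would one expect from the structures alone? The forecaster reasoned that a product with formal charges so close to each other should lie high in energy, so that the transition state would be late. The forecaster argued that H8 sits on a methylene carbon that should give it up reluctantly, and that the cyano nitrogen should be a poor acceptor, so a very high barrier was expected. On the sequence, the forecaster thought that C8-H8 would have to stretch before N5 could take the hydrogen. The forecaster pictured a path that would run in two stages: the hydrogen would migrate, and then C8 would collapse onto N5.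

Now we walk the path. We fix the conventions once: unless something else is named, an energy here is an electronic energy at B3LYP-D3(BJ)/def2-SVP in the gas phase, and a barrier is counted from the minimum at the reactant end of the path, and charges are IAO charges and bond orders are Wiberg bond orders in the IAO basis. We stand near the reactant end and look at where H8 sits between its two partners: at 2% of the stretch of the path in which the bonds change the electronic energy at B3LYP-D3(BJ)/def2-SVP in the gas phase is 19.8 kcal/mol above the minimum at the reactant end of the path, with N5-H8 at 1.76 Å (bond order 0.06), C8-N5 at 2.56 Å (0.03), C8-H8 at 1.09 Å (0.87).

How high is the climb from here? At the top the calculation finds a barrier of 75.0 kcal/mol in electronic energy above the minimum at the reactant end of the path at B3LYP-D3(BJ)/def2-SVP in the gas phase. A second treatment on the same geometry yields a barrier of 84.0 kcal/mol in electronic energy above the minimum at the reactant end of the path at ωB97M-V/def2-TZVP//B3LYP-D3(BJ)/def2-SVP in the gas phase. Concerning the height, the blind forecast of 65.0 kcal/mol for the barrier in electronic energy above the minimum at the reactant end of the path at B3LYP-D3(BJ)/def2-SVP in the gas phase was 10.0 kcal/mol too low.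

Where on the path does that top lie? The transition state lies at 51% of the stretch of the path in which the bonds change. As to its character, the blind forecast that the transition state would be late holds: judged by how far the bond changes have come, the transition state is late.

Do the three bonds change as one, or in some sequence? For the hydrogen against the ring closure, along the path C8-H8 changes before C8-N5, and along the path C8-N5 lags behind N5-H8. The two bonds to H8 are a separate question: the blind forecast that C8-H8 would change before N5-H8 along the path stays open: the calculation does not settle it. The forecast that the path would run in two stages does not hold: the path has a single stage.

What remains is the product end, where the distance to watch is the one between C8 and N5: at 98% of the stretch of the path in which the bonds change the electronic energy at B3LYP-D3(BJ)/def2-SVP in the gas phase is 31.9 kcal/mol above the minimum at the reactant end of the path, with N5-H8 at 1.02 Å (bond order 0.89), C8-N5 at 1.74 Å (0.76), C8-H8 at 2.48 Å (0.00).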